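`CO[C:2]1=[C:3](C)[C@H:10]2[C:8](C(F)(F)F)=[CH:9][C@@H:7]1[C:11](=O)[O:1]2>>O=[C:11]=[O:1].CO[c:2]1[cH:7][cH:9][c:8](C(F)(F)F)[cH:10][c:3]1C`

`CO[C:2]1=[C:3](C)[C@@H:10]2[C:8](C)=[CH:9][C@H:7]1[C:11](=O)[O:1]2>>CO[c:2]1[cH:7][cH:9][c:8](C)[cH:10][c:3]1C.O=[C:11]=[O:1]`

The two reactions shown share their class: either one, taken from left to right as drawn, is a retro-Diels-Alder loss of carbon dioxide from the bicyclic adduct of a 2-pyrone and an alkyne.

Both reactions share one left-hand skeleton: a six-membered carbon ring of C2, C3, C10, C8, C9 and C7, whose opposite atoms C7 and C10 are spanned by a bridge of C11 and O1. C11 is bonded to C7 and carries a carbonyl oxygen, and O1 is bonded to C10. The ring has two double bonds, C2-C3 and C9-C8; a methoxy group sits on C2 and a methyl group on C3. The left-hand side of the trifluoromethyl member and of the methyl member is this one bicyclic molecule; each right-hand side is two molecules, carbon dioxide and a substituted benzene.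

Two bonds break, C7-C11 and C10-O1. C11 and O1 stay bonded to each other and make up the carbon dioxide, where O1-C11 is a double bond. The right-hand side has no bond between atoms that are unbonded on the left. The six ring carbons make up the benzene ring: C7-C9, C7-C2, C8-C10 and C10-C3, drawn single on the left, and C2-C3 and C9-C8, drawn double there, are all ring bonds on the right.

The changed group is the one on C8: trifluoromethyl in the trifluoromethyl member, methyl in the methyl member. On the left it sits on neither atom of a breaking bond but next to one: C8 is bonded to C10, and two bonds separate C8 from C7. On the right it sits on the benzene ring, three ring bonds from C2.

Right-hand side less left-hand side, taken between the separate, relaxed molecules of the two sides: that is either member's reaction energy; the reaction energies compared come from the single level B3LYP-D3(BJ)/def2-SVP, for the gas phase; the structures of reactants and products were optimised once, at B3LYP-D3(BJ)/def2-SVP, and their harmonic frequencies come from that level too; lower means more negative or less positive, and a lower member is named only where the two differ by more than 1.0 kcal/mol; zero-point correction means adding, for each molecule, the energy that its harmonic vibrations keep at absolute zero.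

In electronic energy the trifluoromethyl member shows a reaction energy of -50.0 kcal/mol, the methyl member one of -46.9 kcal/mol; the trifluoromethyl member's reaction energy is the lower of the two, by 3.1 kcal/mol.

For the reaction energy in the zero-point-corrected energy the calculation returns -52.1 kcal/mol for the trifluoromethyl member and -49.2 kcal/mol for the methyl member: a difference of 2.9 kcal/mol, and the trifluoromethyl member lies lower.

On paper, the methyl member's reaction forwards and the trifluoromethyl member's backwards add up to an exchange, whose energy is the methyl member's reaction energy less the trifluoromethyl member's.

From electronic energy to the zero-point-corrected energy, -2.1 kcal/mol is the shift of the trifluoromethyl member's reaction energy and -2.3 kcal/mol that of the methyl member's: the difference goes from +3.1 kcal/mol to +2.9 kcal/mol, a change of 0.2 kcal/mol.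

For 326 pairs from 245 reactions of the class, by size, reaction energies shift by 1.8 kcal/mol in the median and differences change by 0.1 kcal/mol; eight in ten differences change by no more than 0.2 kcal/mol; a lower member can be named in electronic energy in 247 pairs: in the zero-point-corrected energy the same member is lower in 240, the other in none, and the call is too close in 7; this pair is part of that count.

If a further pair from the class is to be judged, carry the difference in electronic energy over unchanged; eight times out of ten the difference in the zero-point-corrected energy lies within 0.2 kcal/mol of that; the lower member stays the lower in 240 of 247 pairs that can be ranked; one reaction energy alone shifts by 1.8 kcal/mol in the median, at least double the 0.1 kcal/mol of a difference; agreement between the two settings is counted; the accuracy of the harmonic treatment is a separate matter.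

Carried over unchanged, this pair's difference would be off by 0.2 kcal/mol, within the 0.2 kcal/mol allowed; and the trifluoromethyl member keeps the lower reaction energy from electronic energy to the zero-point-corrected energy.

How often such an estimate holds was counted on some computed cases of the class; for further cases it may hold less often.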